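Student: Which bonds change in this step, and what barrier does it have?

Tutor: Read the groups on and next to the reacting atoms off the drawing: `C=[C:3]([N:7]=[C:5]=N)[C:8](C)=O>>[H]/N=[C:5](\[N:7]=[C:3]=C)[C:8](C)=O`. The steps of one class all share one pattern of changing bonds between the same elements; in this step a carbon-carbon bond forms, a carbon-carbon bond breaks, a carbon-nitrogen single bond becomes a double bond and a carbon-nitrogen double bond becomes a single bond; the members are steps that start from one molecule, taken from two public data sets and computed anew. For the class it counts which bonds change and which of them share an atom, nothing else in the molecule; no member has more than 10 non-hydrogen atoms.

C3 is an alkene carbon: it bears a methylene end through a double bond, with single bonds to N7 and to C8. C8 is the carbonyl carbon of an acetyl group, and it bears the oxygen and a methyl group. N7 belongs to a carbodiimide unit and is double-bonded to C5. C5 is the central carbon of that unit, with a second double bond to a terminal nitrogen bearing one hydrogen. The reactant is an open chain, and N7 stands between C3 and C5. C8-C3 breaks and C8-C5 forms, which takes the acetyl group from C3 to C5. C3-N7 rises to a double bond, and N7-C5 drops to a single bond. At the saddle point, C3, N7, C5 and C8 form a ring of four atoms. The product is a ketenimine: C3 now bears two double bonds, one to N7 and one to the methylene end, and C5 is an imine carbon bearing the acetyl group.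

The two barriers are taken from the minimum at the reactant end of the path; one level serves throughout, B3LYP-D3(BJ)/def2-SVP in the gas phase, for geometries and harmonic frequencies too; in this class one molecule passes through the saddle point. No vibration is ever at rest; what all of them keep at absolute zero is the zero-point energy, and its change enters the barrier. This step has an electronic barrier of 91.3 kcal/mol; with zero-point energy it stands at 88.8 kcal/mol: a correction of -2.5 kcal/mol. The class is counted over 139 steps: their median correction is -2.6 kcal/mol, and four in five of them fall between -3.7 kcal/mol and -1.7 kcal/mol; the step told here lies inside that range. An estimate for a further step of the class: its electronic barrier with 2.6 kcal/mol taken off, give or take 1.1 kcal/mol; at least four counted steps in five bear that out. Here: 88.7 kcal/mol with the median correction, 88.8 kcal/mol by the calculation: 0.1 kcal/mol apart, inside the margin.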